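I start with what is drawn. The 4-nitrophenyl member is this step: `C[O:7][C:3][CH2:2]c1ccc([N+](=O)[O-])cc1>>C[O:7]/[CH:3]=[CH:2]\c1ccc([N+](=O)[O-])cc1`. The fluoro member is this one: `C[O:7][C:3][CH2:2]F>>C[O:7]/[CH:3]=[CH:2]\F`. C3 is bonded to O7 of the methoxy group and to C2, and to nothing else. C2 carries two hydrogens, H2 among them, and the group that varies. In the 4-nitrophenyl member, C2 is bonded to a carbon of a six-membered ring, and the nitro group stands para to that carbon. In the fluoro member, C2 is bonded to a fluorine atom. H2 has to move from C2 to C3, so H2-C2 breaks and H2-C3 forms. C2-C3 rises to a double bond. I note where the change sits. The varied group is on C2 itself, an atom that gives up a bond to hydrogen, and it is next to C3, the atom that receives H2.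

Two questions are open. How high is the barrier in each member? What does each transition state look like? I need an energy scale now. What follows is electronic energy at ωB97M-V/def2-TZVP on geometries from B3LYP-D3(BJ)/def2-SVP in the gas phase wherever nothing else is named, with each barrier counted from the minimum at the reactant end of the path. Now the change of group itself. Going from the fluoro member to the 4-nitrophenyl member raises the barrier in electronic energy above the minimum at the reactant end of the path at ωB97M-V/def2-TZVP//B3LYP-D3(BJ)/def2-SVP in the gas phase by 5.7 kcal/mol, from 19.4 kcal/mol to 25.1 kcal/mol.

I turn to the transition states and fix my terms. The charges are IAO charges and the bond orders are of Wiberg's kind, in the IAO basis, at B3LYP-D3(BJ)/def2-SVP. The group stands on C2. The bond to ask about next is H2-C2, then H2-C3. Then I want the charges on H2 and C3. I set the two members side by side on all of these. The two members are about the same in the share of its change in bond order that H2-C3 has made, the share of its change in bond order that H2-C2 has made, the charge on H2 and the charge on C3, all at the transition state.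

What about C2, the atom that carries the varied group? The charge on C2 at the transition state of the fluoro member, 0.05 e, is more positive than that at the transition state of the 4-nitrophenyl member, -0.22 e. Where does the saddle point lie along the path? The transition state is central in both members.

I go on to where the step ends. Each product has the former H2 on C3, and C2-C3 is drawn double in both. The reaction energy in electronic energy between the minima at the two ends of the path at ωB97M-V/def2-TZVP//B3LYP-D3(BJ)/def2-SVP in the gas phase for the 4-nitrophenyl member, -46.2 kcal/mol, is lower than that for the fluoro member, -42.9 kcal/mol.

I still have a second pair of barriers to set beside the first. The fluoro member has a barrier for the fluoro member of 18.3 kcal/mol in electronic energy above the minimum at the reactant end of the path at B3LYP-D3(BJ)/def2-SVP in the gas phase. The 4-nitrophenyl member has a barrier for the 4-nitrophenyl member of 23.4 kcal/mol in electronic energy above the minimum at the reactant end of the path at B3LYP-D3(BJ)/def2-SVP in the gas phase.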